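`C([C@]1(c2ccccc2)N(C(=O)[N:1](C)[CH:4]2[CH2:8][CH2:7][NH:2][CH2:6][CH2:5]2)CC(=C1)c1cc(F)ccc1F)O`

On N1 sit a methyl and the urea carbonyl, and C4 ties that nitrogen into a saturated amine ring, whose N2 carries H2 on the far side. Here is the whole molecule: `C([C@]1(c2ccccc2)N(C(=O)[N:1](C)[CH:4]2[CH2:8][CH2:7][NH:2][CH2:6][CH2:5]2)CC(=C1)c1cc(F)ccc1F)O`. Beyond the carbonyl lies a pyrroline ring bearing a hydroxymethyl, a phenyl and a difluorophenyl, and all of that stays outside the moving part. The chain C8-C7-N2-C6-C5-C4 walks the amine ring from end to end, with C4 as the anchor for the urea. The origin of both energies and geometries is a neural network potential named OrbMol v2. The chair is the one in which H2 on N2 is axial and N1 on C4 is equatorial. No bond forms or breaks: this is a piperidine ring moving out of its chair.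

A forecaster saw only this drawing and the motion, and took the ordinary chair-to-twist-boat profile of a cyclohexane-like ring as the baseline. The forecaster reasoned that putting N2 in place of a ring carbon trimmed the torsional cost a little, since N2 held H2 and a lone pair and its eclipsing was softer. The forecaster then judged that axial H2 was the slightly less favoured orientation at nitrogen, which left the starting chair a little raised and took something off both figures. N1 was treated as the large substituent, equatorial at the start and able to stay pseudo-equatorial in the twist form, and the forecaster counted little strain there. A small charge was still added to the barrier, on the thought that the half-chair forced gauche contact between the urea and the hydrogens on C5 and C8. The hydroxymethyl, difluorophenyl and phenyl groups were taken as spectators, with only slight stabilisation allowed if the twist brought H2 or the nitrogen lone pair towards the carbonyl or hydroxyl, as the forecaster judged the ring too far away for much. The forecaster then committed to a barrier and an end point in line with that baseline, with the end well under the barrier.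

The potential approximates ωB97M-V/def2-TZVPD. The two minima are a chair and a boat-like form. Counting starts at the starting minimum, with gas-phase electronic energy, except where stated. Between them the ring crosses a saddle point 10.7 kcal/mol above the start in electronic energy. The path began from one starting conformer. The forecast of 10.3 kcal/mol for the barrier in electronic energy came out 0.4 kcal/mol too low. The same crossing carries a free energy barrier of 10.8 kcal/mol at 298 K (low modes after Grimme). The step ends 6.5 kcal/mol above its start in electronic energy. On the end minus the start in electronic energy the forecaster said 5.2 kcal/mol, which is 1.3 kcal/mol too low. In free energy at 298 K the end lies at 6.2 kcal/mol against the start. From its new shape the ring faces a barrier of 4.2 kcal/mol in electronic energy for the way back. Two geometric readings follow the ring along this path. The total pucker of the ring reads 0.56 Å at the top, against 0.55 Å in the chair and 0.76 Å in the boat-like form. The sum of the three bond angles at N2 is about 330° in the chair, 331° at the top and about 335° in the boat-like form. The inverted chair lies beyond this step and was left out.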